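I start with what is drawn. One partner is `C=CC[N+:4](=[CH2:7])[O-:8]`: N4 carries a formal positive charge, an allyl group, a double bond to the methylene carbon C7 and a single bond to the negatively charged O8. The other is `O=C1OC[CH:1]=[CH:3]1`, a five-membered lactone. Its ring double bond joins C1 and C3. C3 is bonded to the carbonyl carbon. C1 is bonded to the ring methylene next to the ring oxygen.

The product is `C=CC[N:4]1[CH2:7][C@@H:3]2C(=O)OC[C@@H:1]2[O:8]1`. C7-C3 forms and O8-C1 forms. C7-N4 drops to a single bond. C3-C1 drops to a single bond. So a new five-membered ring is fused onto the lactone. At the saddle point the reacting atoms form a ring of five atoms, in the endo shape.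

How high is the climb? The forecaster reasoned that the allyl group is a plain alkyl substituent and should leave the dipole's reactivity alone. It reasoned that the conjugated ester carbonyl should help the barrier. It expected a value in the middle of the usual range for such additions. For the reaction energy, the forecaster argued that two new sigma bonds should pay well for the pi bonds given up, and it expected the fused ring pair to cost little.

Now I need a convention: barriers are counted from the separated molecules; unless something else is named they are given in electronic energy, in the gas phase, at ωB97M-V/def2-TZVP//B3LYP-D3(BJ)/def2-SVP. With that fixed, I find a barrier in electronic energy above the separated molecules at ωB97M-V/def2-TZVP//B3LYP-D3(BJ)/def2-SVP in the gas phase that comes to 7.2 kcal/mol. On the height, then: the blind forecast of 16.0 kcal/mol for the barrier in electronic energy above the separated molecules at ωB97M-V/def2-TZVP//B3LYP-D3(BJ)/def2-SVP in the gas phase lies 8.8 kcal/mol over the calculated value. The two sides of the step are linked by a reaction energy in electronic energy between the separate, relaxed molecules of the two sides at ωB97M-V/def2-TZVP//B3LYP-D3(BJ)/def2-SVP in the gas phase that comes to -34.4 kcal/mol. The blind forecast of -27.0 kcal/mol for the reaction energy in electronic energy between the separate, relaxed molecules of the two sides at ωB97M-V/def2-TZVP//B3LYP-D3(BJ)/def2-SVP in the gas phase lies 7.4 kcal/mol over the calculated value.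

I move the zero next. The two partners form a complex, and from there the same saddle point shows a barrier in electronic energy above the complex of the two partners at ωB97M-V/def2-TZVP//B3LYP-D3(BJ)/def2-SVP in the gas phase that comes to 16.7 kcal/mol.

Then I keep the geometries and change the level. Side by side, on the geometries optimised at B3LYP-D3(BJ)/def2-SVP, the saddle point's and those of the minima on both sides, the barrier in electronic energy above the separated molecules in the gas phase comes to 1.4 kcal/mol at B3LYP-D3(BJ)/def2-SVP, 5.3 kcal/mol at M06-2X/6-311+G(d,p), 1.8 kcal/mol at M06-2X/6-31G(d) and 7.2 kcal/mol at ωB97M-V/def2-TZVP. For one of the changes, in electronic energy in the gas phase, the change from B3LYP-D3(BJ)/def2-SVP to M06-2X/6-311+G(d,p)//B3LYP-D3(BJ)/def2-SVP raises the barrier, counted from the separated molecules, by 3.9 kcal/mol. With the other basis, in electronic energy in the gas phase, the change from B3LYP-D3(BJ)/def2-SVP to M06-2X/6-31G(d)//B3LYP-D3(BJ)/def2-SVP moves the barrier, counted from the separated molecules, by 0.4 kcal/mol, which counts as about the same.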